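`C[N:3]1C[C:1](C#N)=[N:9][C:7]1=O`

The two reactants differ in a single group, the one on N3. In `C[N:3]1C[C:1](C#N)=[N:9][C:7]1=O` this nitrogen bears a methyl group, and in `N#C[C:1]1=[N:9][C:7](=O)[NH:3]C1` it bears a hydrogen. Each reactant is a ring of five atoms, with a cyano group on C1 and a carbonyl group at C7.

Where does the changed group sit relative to the reacting atoms? It sits directly on one of them. In the methyl case the step is `C[N:3]1C[C:1](C#N)=[N:9][C:7]1=O>>C[N:3]1C[C:1]1(C#N)[N:9]=[C:7]=O`. N3-C7 breaks, N3-C1 forms, and the product holds a ring of three atoms next to an open isocyanate group on N9. At the saddle point the reacting atoms form a ring of four atoms. N3 is the atom that takes part in both the new bond and the broken bond.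

What does the swap on N3 do to the barrier? A convention is needed before any energy is named: energies are given in electronic energy at ωB97M-V/def2-TZVP//B3LYP-D3(BJ)/def2-SVP in the gas phase, unless something else is named, and a barrier is counted from the minimum at the reactant end of the path. According to the calculation, going from the hydrogen member to the methyl member lowers the barrier in electronic energy above the minimum at the reactant end of the path at ωB97M-V/def2-TZVP//B3LYP-D3(BJ)/def2-SVP in the gas phase by 2.1 kcal/mol, from 70.9 kcal/mol to 68.8 kcal/mol.

How do the two saddle points look when N3-C1 and N3-C7 are asked about one at a time, and what charge sits on the carbon atoms that N3 joins and leaves? A word on the quantities comes before the answer: the bond orders are of Wiberg's kind, in the IAO basis and the charges are IAO charges, at B3LYP-D3(BJ)/def2-SVP. For these bonds and atoms, the two members are about the same in the share of its change in bond order that N3-C1 has made, the share of its change in bond order that N3-C7 has made, the charge on C1 and the charge on C7, all at the transition state. As for the place of the saddle point along the path, the transition state is central in both members.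

What about N3 itself, the atom that carries the changed group? Here the computed charges show that the charge on N3 at the transition state of the hydrogen member, -0.34 e, is more negative than that at the transition state of the methyl member, -0.17 e.

Where does the step end in each case? Both products keep the group on N3, now on the nitrogen of the ring of three atoms. For the two ends of the path, the reaction energy in electronic energy between the minima at the two ends of the path at ωB97M-V/def2-TZVP//B3LYP-D3(BJ)/def2-SVP in the gas phase for the hydrogen member, 27.8 kcal/mol, is lower than that for the methyl member, 29.4 kcal/mol.

How do the barriers look at the level of the geometries? The methyl member has a barrier of 69.5 kcal/mol in electronic energy above the minimum at the reactant end of the path at B3LYP-D3(BJ)/def2-SVP in the gas phase for the methyl member. The hydrogen member has a barrier of 71.9 kcal/mol in electronic energy above the minimum at the reactant end of the path at B3LYP-D3(BJ)/def2-SVP in the gas phase for the hydrogen member.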